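Two bonds concern me in `C[C:3](=[S:6])[O:9][c:2]1ccccc1-c1cccc(F)c1>>C[C:3]([S:6][c:2]1ccccc1-c1cccc(F)c1)=[O:9]`: C2-S6 has to form and C2-O9 has to break. As drawn, from left to right, this step is a 1,3 shift of an aryl group from oxygen to sulfur in O-aryl thiono compounds. I read the drawing now. C2 is the ring carbon that carries O9, and the ring atom next to it bears another aryl ring with a fluorine on it. C3 carries a methyl group and stays bonded to both O9 and S6. O9-C3 rises to a double bond and C3-S6 drops to a single bond. So C2 trades O9 for S6, and C3 is the atom that links the two. The drawing alone leaves the saddle point open, and the height of the climb too. I start with the geometry. How long are the two bonds that C2 is involved in? The optimised saddle point has C2-S6 at 2.30 Å and C2-O9 at 1.88 Å at the transition state. I compare the ends of the path, with C2-O9 measuring 1.39 Å at the reactant end of the path and C2-S6 measuring 1.79 Å at the product end of the path. By bond order is meant the Wiberg bond order in the IAO basis, by charge the IAO charge, at B3LYP-D3(BJ)/def2-SVP. How far has each bond come? I find a C2-S6 bond order of 0.53 at the transition state and a C2-O9 bond order of 0.43. C2-S6 has made 53% of its change in bond order, and C2-O9 has made 55% of its change in bond order. C2-O9 and C2-S6 are about equally far along at the transition state. Around C3 I see an O9-C3 bond order of 1.47 at the transition state and a C3-S6 bond order of 1.40. Where does this point stand on the path? The transition state is central, and the path runs in one stage. What happens to the charge on the two atoms that trade places on C2? S6 carries -0.14 e on S6 at the reactant end of the path and then -0.02 e on S6 at the transition state. O9 carries -0.28 e on O9 at the reactant end of the path and then -0.36 e on O9 at the transition state. Now I turn to the height. What follows is electronic energy at M06-2X/def2-TZVP on geometries from B3LYP-D3(BJ)/def2-SVP in the gas phase, with each barrier counted from the reactant at its lowest located minimum, wherever nothing else is named. For this step the calculation gives a barrier that comes to 47.0 kcal/mol in electronic energy above the reactant at its lowest located minimum at M06-2X/def2-TZVP//B3LYP-D3(BJ)/def2-SVP in the gas phase. Does a continuum of solvent move it? Going from the gas phase to the SMD (solvation model based on density) continuum model of acetonitrile at B3LYP-D3(BJ)/def2-SVP, in electronic energy, moves the barrier, counted from the reactant at its lowest located minimum, by 0.1 kcal/mol: the two values count as about the same. Where does the step end? I close with a reaction energy that comes to -9.3 kcal/mol in electronic energy between the reactant and the product, each at its lowest located minimum at M06-2X/def2-TZVP//B3LYP-D3(BJ)/def2-SVP in the gas phase.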